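Let us put the step on the board: `C[C:2]#[N+:1][CH-:9][C:7](C1CCCC1)=[CH2:6]>>C[C:2]1=[N:1][CH:9]=[C:7](C2CCCC2)[CH2:6]1`. Reading along the chain, a methyl group sits on C2, which is triply bonded to N1. N1 carries the formal positive charge and C9, with its one hydrogen, the formal negative charge. C9 is bonded to C7, which bears a cyclopentyl group and a double bond to C6, a methylene end. As drawn, from left to right, this step is a 1,5-electrocyclisation of a C-vinyl nitrile ylide.

What has to happen? The one bond that forms is C2-C6, and the drawing shows no bond breaking. The product, `C[C:2]1=[N:1][CH:9]=[C:7](C2CCCC2)[CH2:6]1`, is a five-membered ring with the methyl and cyclopentyl groups on it. Around that ring the drawing rearranges the remaining bonds: C2-N1 goes from triple to double, C7-C6 drops to a single bond, and C9-C7 rises to a double bond.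

So one drawing asks several questions of us. How much of the new bond is there at the saddle point? What are the other bonds doing at that point? Does charge move at the two ends as they meet? And how high is the climb?

The bond orders are of Wiberg's kind, in the IAO basis and the charges are IAO charges, at B3LYP-D3(BJ)/def2-SVP. The optimised saddle point has a single imaginary frequency of 377i cm-1. Take the new bond. The finished ring has C2-C6 measuring 1.51 Å at the product end of the path. At the saddle point we find C2-C6 measuring 2.45 Å at the transition state and C2-C6 with a bond order of 0.31. C2-C6 has covered 25% of the way to its product bond order.

What of the bonds around the ring? On the nitrogen side we read C2-N1 with a bond order of 1.93 and C9-N1 with a bond order of 1.39. On the carbon side come C7-C6 with a bond order of 1.55 and C9-C7 with a bond order of 1.31. How do the bonds change along the path? Along the path the bonds change in one stage. And where does this point lie between reactant and product? The transition state is early.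

Now the two ends of the new bond. The calculation has a charge of -0.03 e on C2 at the reactant end of the path and a charge of 0.05 e on C2 at the transition state. For the methylene end, the optimised structures carry a charge of -0.34 e on C6 at the reactant end of the path and a charge of -0.35 e on C6 at the transition state.

That leaves the height of the climb. Unless something else is named, an energy here is an electronic energy at ωB97M-V/def2-TZVP on geometries from B3LYP-D3(BJ)/def2-SVP in the gas phase, and a barrier is counted from the minimum at the reactant end of the path. For this step we get a barrier in electronic energy above the minimum at the reactant end of the path at ωB97M-V/def2-TZVP//B3LYP-D3(BJ)/def2-SVP in the gas phase that comes to 10.0 kcal/mol. And where does the step end? The ring closes with a reaction energy in electronic energy between the minima at the two ends of the path at ωB97M-V/def2-TZVP//B3LYP-D3(BJ)/def2-SVP in the gas phase that comes to -51.4 kcal/mol.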